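`Brc1ccc([S@:8]([S:9][CH3:7])=[O:5])cc1`

How high is the barrier for this step, and how much does the number depend on the level of theory?

Let us begin with the drawing. S8 carries three things: a benzene ring that bears a bromine atom, the oxygen O5 through a double bond, and a second sulfur, S9. S9 in turn carries the methyl carbon C7, and H7 is one of the three hydrogens on that carbon. Walk along the chain from O5 through S8, S9 and C7 and you arrive at H7, so the oxygen and that hydrogen belong to the same chain of five atoms. Here is the step as drawn: `Brc1ccc([S@:8]([S:9][CH3:7])=[O:5])cc1>>[CH2:7]=[S:9].Brc1ccc([S:8][OH:5])cc1`. Reading the two sides against each other, H7-O5 forms, H7-C7 breaks and S9-S8 breaks. C7-S9 rises to a double bond, and S8-O5 drops to a single bond.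

As drawn, from left to right, this step is a syn elimination of a thiosulfinate over five centres, giving a thiocarbonyl compound and a sulfenic acid.

The saddle point and the minima on both sides were optimised at B3LYP-D3(BJ)/def2-SVP, and each further level we meet is a single point on those same structures. So two questions are open: how high does the saddle point stand above the reactant, and what separates the two sides of the reaction? Here the level is B3LYP-D3(BJ)/def2-SVP in the gas phase, energies are told in electronic energy and a barrier is measured from the reactant at its lowest located minimum, save where something else is named. The step comes with a barrier that comes to 18.3 kcal/mol in electronic energy above the reactant at its lowest located minimum at B3LYP-D3(BJ)/def2-SVP in the gas phase. Between its two sides lies a reaction energy of 20.7 kcal/mol in electronic energy between the separate, relaxed molecules of the two sides at B3LYP-D3(BJ)/def2-SVP in the gas phase.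

Now put the same two questions to the first of the other levels. That single point yields a barrier that comes to 21.9 kcal/mol in electronic energy above the reactant at its lowest located minimum at B3LYP/6-31G(d)//B3LYP-D3(BJ)/def2-SVP in the gas phase. For the two sides it yields a reaction energy of 17.1 kcal/mol in electronic energy between the separate, relaxed molecules of the two sides at B3LYP/6-31G(d)//B3LYP-D3(BJ)/def2-SVP in the gas phase. Going from B3LYP-D3(BJ)/def2-SVP to B3LYP/6-31G(d)//B3LYP-D3(BJ)/def2-SVP, in electronic energy in the gas phase, raises the barrier, counted from the reactant at its lowest located minimum, by 3.6 kcal/mol.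

What comes out of B3LYP-D3(BJ)/6-31G(d)? The answer for the saddle point is a barrier that comes to 22.8 kcal/mol in electronic energy above the reactant at its lowest located minimum at B3LYP-D3(BJ)/6-31G(d)//B3LYP-D3(BJ)/def2-SVP in the gas phase. Its counterpart for the two sides is a reaction energy of 24.0 kcal/mol in electronic energy between the separate, relaxed molecules of the two sides at B3LYP-D3(BJ)/6-31G(d)//B3LYP-D3(BJ)/def2-SVP in the gas phase. Going from B3LYP-D3(BJ)/def2-SVP to B3LYP-D3(BJ)/6-31G(d)//B3LYP-D3(BJ)/def2-SVP, in electronic energy in the gas phase, raises the barrier, counted from the reactant at its lowest located minimum, by 4.5 kcal/mol.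

Next comes the basis set of B3LYP-D3(BJ)/def2-TZVP. On the same structures we find a barrier that comes to 26.4 kcal/mol in electronic energy above the reactant at its lowest located minimum at B3LYP-D3(BJ)/def2-TZVP//B3LYP-D3(BJ)/def2-SVP in the gas phase. The two sides stand apart by a reaction energy of 29.0 kcal/mol in electronic energy between the separate, relaxed molecules of the two sides at B3LYP-D3(BJ)/def2-TZVP//B3LYP-D3(BJ)/def2-SVP in the gas phase. Going from B3LYP-D3(BJ)/def2-SVP to B3LYP-D3(BJ)/def2-TZVP//B3LYP-D3(BJ)/def2-SVP, in electronic energy in the gas phase, raises the barrier, counted from the reactant at its lowest located minimum, by 8.1 kcal/mol.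

Turn then to another functional, PBE0-D3(BJ)/def2-SVP. Here the step has a barrier that comes to 19.0 kcal/mol in electronic energy above the reactant at its lowest located minimum at PBE0-D3(BJ)/def2-SVP//B3LYP-D3(BJ)/def2-SVP in the gas phase. For the two sides there is a reaction energy of 23.7 kcal/mol in electronic energy between the separate, relaxed molecules of the two sides at PBE0-D3(BJ)/def2-SVP//B3LYP-D3(BJ)/def2-SVP in the gas phase. Going from B3LYP-D3(BJ)/def2-SVP to PBE0-D3(BJ)/def2-SVP//B3LYP-D3(BJ)/def2-SVP, in electronic energy in the gas phase, moves the barrier, counted from the reactant at its lowest located minimum, by 0.7 kcal/mol: the two values count as about the same.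

One level remains, ωB97M-V/def2-TZVP. Its single point yields a barrier that comes to 29.9 kcal/mol in electronic energy above the reactant at its lowest located minimum at ωB97M-V/def2-TZVP//B3LYP-D3(BJ)/def2-SVP in the gas phase. The two sides come out with a reaction energy of 26.1 kcal/mol in electronic energy between the separate, relaxed molecules of the two sides at ωB97M-V/def2-TZVP//B3LYP-D3(BJ)/def2-SVP in the gas phase. Going from B3LYP-D3(BJ)/def2-SVP to ωB97M-V/def2-TZVP//B3LYP-D3(BJ)/def2-SVP, in electronic energy in the gas phase, raises the barrier, counted from the reactant at its lowest located minimum, by 11.6 kcal/mol.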